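In `CCOC(=O)[C:1]1=[CH:9][C:7](=O)[C@@H:8]1C>>CCOC(=O)/[C:1]([CH:9]=[C:7]=O)=[CH:8]/C`, the ethyl ester group sits on C1, a ring carbon that carries no hydrogen, and the methyl group sits on C8, a stereocentre that also bears one hydrogen. C1 is bonded to C8 and, by a double bond, to C9, which bears one hydrogen. C7 is a ketone carbon, with its oxygen outside the ring, and is joined to both C9 and C8. The reactant is a ring of four carbon atoms that holds one ketone and one carbon-carbon double bond. The ring opens at a single place: C7-C8 breaks, which parts the ketone carbon from the carbon that bears the methyl group. C9-C1 drops to a single bond, C1-C8 rises to a double bond, and C7-C9 rises to a double bond. C8 is now an alkene carbon and no stereocentre, and the new double bond at C1-C8 is drawn with a defined geometry. C7 now bears two double bonds, one to C9 and one to its oxygen, and the product is an open-chain ketene.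

For this reaction's class there is a card (a summary in numbers, counted over reactions of one class), made from 40 reactions that we computed ourselves; as drawn, each is an electrocyclic ring opening of a cyclobutenone to a vinylketene; without exception they start from a 4-methylcyclobutenone with a group at position 3; of each the card counts the path that forms the new stereogenic double bond in the (E) form. The level is ωB97M-V/def2-TZVP//B3LYP-D3(BJ)/def2-SVP in the gas phase, the energies are electronic, and a barrier counts from the minimum at the reactant end of the path. The card's median barrier is 31.4 kcal/mol, and eight of ten of its barriers lie between 28.8 kcal/mol and 32.1 kcal/mol. Estimating each member by the median of all the others gives a mean absolute error of 1.0 kcal/mol, and 78% of the members come out within two kcal/mol. The card's estimate for this reaction, made without it, comes to 31.4 kcal/mol. Computed, this reaction's barrier comes to 31.6 kcal/mol. This barrier lies inside the span in which eight of ten of the card's barriers lie. The estimate is 0.2 kcal/mol too low; this miss is smaller than the card's mean error, 1.0 kcal/mol. At the saddle point, the card has C7-C8 between 2.09 Å and 2.14 Å in eight of ten reactions and estimates 2.11 Å; calculated: 2.09 Å.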